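`C=[C:7]=[N:8]/[C:6](C)=[CH:4]/N`

The bonds of this step change in a ring of four atoms at the saddle point: C4, C6, N8 and C7. Drawn out, the reaction is `C=[C:7]=[N:8]/[C:6](C)=[CH:4]/N>>C=[C:7]1[N:8]=[C:6](C)[CH:4]1N`. A carbon-carbon bond forms, a carbon-nitrogen single bond becomes a double bond, a carbon-carbon double bond becomes a single bond and a carbon-nitrogen double bond becomes a single bond: this pattern the step shares with the other members of its class, steps that start from one molecule, all from a public data set, all recomputed at one level. For the class it counts which bonds change and which of them share an atom, nothing else in the molecule; no member has more than 10 non-hydrogen atoms.

What is the reactant? It is one open chain with no ring in it. A methylene end is doubly bonded to C7, C7 is doubly bonded to N8, N8 is singly bonded to C6, and C6 is doubly bonded to C4.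

What sits on the reacting atoms? C7 carries the methylene group. N8 has only its two chain neighbours, C7 and C6. C6 bears a methyl group, and C4 bears a hydrogen and an amino group.

Which bonds change? C4 and C7 are the two ends of the stretch of reacting atoms, and C4-C7 forms. C6-C4 drops to a single bond. N8-C7 drops to a single bond. C6-N8 rises to a double bond.

What is new in the product? It has a four-membered ring, closed by the new bond. C4 now has four single bonds, to C6, C7, the amino nitrogen and its hydrogen. C7 is now a ring atom with the methylene group outside the ring.

The two barriers told here count from the minimum at the reactant end of the path; in this class one molecule passes through the saddle point; all at B3LYP-D3(BJ)/def2-SVP in the gas phase, the geometries and harmonic frequencies too. Vibrations keep half a quantum each even at absolute zero: the zero-point energy; its change on the way to the saddle point goes into the barrier. A correction of -0.3 kcal/mol leads from this step's barrier of 31.1 kcal/mol in electronic energy to 30.8 kcal/mol with zero-point energy. Four in five of 190 counted steps of the class show a correction from -1.7 kcal/mol to -0.4 kcal/mol, median -0.9 kcal/mol; this step's correction lies over that range. The rule to carry over: electronic barrier less 0.9 kcal/mol gives the barrier with zero-point energy, within 0.8 kcal/mol for at least four in five counted steps. Here: 30.2 kcal/mol with the median correction, 30.8 kcal/mol by the calculation: 0.6 kcal/mol apart, inside the margin; the margin is the longer of that range's two sides from the median, so a step beyond the end nearer the median can still lie inside it.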